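`COC(=O)C[N+:8](=[CH2:3])[CH-:10]/[CH:7]=[C:4](/C)[CH3:9]`

One bond has to be made and one has to be broken: H9-C3 forms and H9-C9 breaks, in the reaction `COC(=O)C[N+:8](=[CH2:3])[CH-:10]/[CH:7]=[C:4](/C)[CH3:9]>>COC(=O)C[N:8]([CH3:3])/[CH:10]=[CH:7]\[C:4](C)=[CH2:9]`.

The step drawn here, read from left to right, is a [1,6] shift of hydrogen from a methyl group, cis to the dipole on the far carbon of the vinyl group, to the methylene end of a vinyl azomethine ylide, giving an N-methyl-1-aminodiene.

Read the left side the way you would read any drawing at the bench. N8 carries the formal plus charge and a double bond to C3, the methylene end. C10, the next atom along from N8, carries the formal minus charge and is joined to C7, and C7 is double-bonded to C4. C4 bears two methyl groups, and one of them is C9, the carbon that gives up H9. The other arm on N8 is a methylene group carrying the methyl ester, and it is drawn alike on both sides.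

Counting from the carbon that loses the hydrogen to the carbon that gains it, the chain runs C9, C4, C7, C10, N8, C3. That makes six atoms. C9 starts with three hydrogens and ends with two; C3 starts with two and ends with three.

On the right side there are no formal charges. C3 is now a methyl group on N8, C9 is a methylene end double-bonded to C4, and C10 and C7 are joined by a double bond. The chain changes too: N8-C3 drops to a single bond, C9-C4 rises to a double bond, C7-C10 rises to a double bond and C4-C7 drops to a single bond. Nothing is added and nothing is lost, since both sides hold the same atoms.

For the energies, unless the sentence names something else, read every energy as electronic energy at B3LYP-D3(BJ)/def2-SVP in the gas phase and every barrier as measured from the minimum at the reactant end of the path. For the bonds, charges are IAO charges and bond orders are Wiberg bond orders in the IAO basis.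

The move of H9 is the thing to follow along the path. Where does the transition state lie? The transition state comes at 46% of the stretch of the path in which the bonds change. Look at H9 and its two partners, C9 and C3: the point at 46% of the stretch of the path in which the bonds change has an electronic energy at B3LYP-D3(BJ)/def2-SVP in the gas phase of 3.0 kcal/mol above the minimum at the reactant end of the path, with 1.55 Å for H9-C3 (bond order 0.32), 1.26 Å for H9-C9 (0.61).

How high is that climb? The path carries a barrier that comes to 3.0 kcal/mol above the minimum at the reactant end of the path, in electronic energy at B3LYP-D3(BJ)/def2-SVP in the gas phase. Next to it stands a barrier that comes to 6.1 kcal/mol above the minimum at the reactant end of the path, in electronic energy at ωB97M-V/def2-TZVP//B3LYP-D3(BJ)/def2-SVP in the gas phase.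

How far have the bonds come by the transition state? Judged by how far the bond changes have come at the transition state, 33% on average (under 40% early, over 60% late), the transition state is early; the per cent of the stretch says where it lies on the way, which is another measure. Along the path the bonds change in one stage.

Then take H9-C3 and H9-C9 once more: the point at 96% of the stretch of the path in which the bonds change has an electronic energy at B3LYP-D3(BJ)/def2-SVP in the gas phase of 17.6 kcal/mol below the minimum at the reactant end of the path, with 1.10 Å for H9-C3 (bond order 0.88), 1.93 Å for H9-C9 (0.06).

From the point at 96% of that stretch the energy has 7.1 kcal/mol yet to fall to the minimum at the product end of the path. The step has a -24.7 kcal/mol reaction energy between the minima at the two ends of the path, in electronic energy at B3LYP-D3(BJ)/def2-SVP in the gas phase.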